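`CC(C)(C1CCCC1)[c:2]1[n:4][s:5][c:3](=O)[o:6]1>>CC(C)(C1CCCC1)[C:2]#[N+:4][S-:5].O=[C:3]=[O:6]`

`CC(C)CC(C)(C)[c:2]1[n:4][s:5][c:3](=O)[o:6]1>>CC(C)CC(C)(C)[C:2]#[N+:4][S-:5].O=[C:3]=[O:6]`

The pair shown is made of two reactions of a single class: from left to right as drawn, a loss of carbon dioxide from a 1,3,4-oxathiazol-2-one to a nitrile sulfide each time.

Single change between the two structures: the cyclopentyl member carries a cyclopentyl group where the isobutyl member carries an isobutyl group. The rest of the drawing is common to both, so I write it once. Left-hand side: one molecule, a five-membered ring running C2, N4, S5, C3, O6 and back to C2, with a carbonyl oxygen on C3. Right-hand side: two molecules. One is the nitrile sulfide, an open chain of C2, N4 and S5, with a formal positive charge on N4 and a formal negative charge on S5. The other is carbon dioxide, made of C3, O6 and the former carbonyl oxygen. Gone from the left-hand side: C2-O6 and S5-C3, and with them the ring. No pair of atoms that stands apart on the left-hand side is bonded on the right-hand side. What the right-hand side has in their place: C2-N4 rises to a triple bond, and C3-O6 rises to a double bond. Where the changed group sits: on the unlabelled carbon next to C2, on both sides of each reaction, so on no atom whose bonds change.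

A difference of 1.0 kcal/mol or less is too close to call; above that, the lower reaction energy is the more negative or less positive one; right-hand side less left-hand side, taken between the separate, relaxed molecules of the two sides: that is either member's reaction energy; reactants and products keep the structures optimised at B3LYP-D3(BJ)/def2-SVP, at whichever level their energy is computed; neither the kind of energy nor the medium changes: each number is an electronic reaction energy in the gas phase.

The cyclopentyl member's reaction energy at B3LYP-D3(BJ)/def2-SVP amounts to 14.1 kcal/mol, the isobutyl member's to 16.5 kcal/mol; the two differ by 2.4 kcal/mol, with the cyclopentyl member the lower.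

Taken at ωB97M-V/def2-TZVP, the reaction energy is 19.7 kcal/mol in the cyclopentyl member's case and 21.9 kcal/mol in the isobutyl member's, so that the cyclopentyl member lies 2.2 kcal/mol lower.

On paper, the isobutyl member's reaction forwards and the cyclopentyl member's backwards add up to an exchange, whose energy is the isobutyl member's reaction energy less the cyclopentyl member's.

On going from B3LYP-D3(BJ)/def2-SVP to ωB97M-V/def2-TZVP the reaction energy of the cyclopentyl member shifts by +5.6 kcal/mol, the one of the isobutyl member by +5.4 kcal/mol; the difference between the two changes by 0.2 kcal/mol, from +2.4 kcal/mol to +2.2 kcal/mol.

Within the class (189 counted pairs from 157 reactions), a reaction energy shifts by 7.4 kcal/mol in the median, a difference by 0.3 kcal/mol (sizes only); eight in ten differences change by 0.7 kcal/mol at most; ranking is possible at B3LYP-D3(BJ)/def2-SVP for 50 pairs: at ωB97M-V/def2-TZVP the ranking comes out the same in 40, opposite in none, too close to call in 10; this pair is part of that count.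

If a further pair from the class is to be judged, carry the difference at B3LYP-D3(BJ)/def2-SVP over unchanged; eight times out of ten the difference at ωB97M-V/def2-TZVP lies within 0.7 kcal/mol of that; of the 50 ranked pairs the ranking survives in 40; single reaction energies are shifted at least twice as much, 7.4 kcal/mol against 0.3 kcal/mol in the median; the 0.7 kcal/mol reflects how the differences scatter, not how accurate either level is.

This pair: a change of 0.2 kcal/mol in the difference, within the 0.7 kcal/mol that covers eight pairs in ten; the cyclopentyl member stays the lower member, at B3LYP-D3(BJ)/def2-SVP and at ωB97M-V/def2-TZVP.

How often such an estimate holds was counted on some computed cases of the class; for further cases it may hold less often.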